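`O=[S:4]1(=O)[CH2:8][CH:1]=[CH:5][C@H:6]1c1ccc(Br)cc1`

A: S4 carries two oxygens and sits in the ring between C6 and C8. C6 bears the para-bromophenyl group and one hydrogen, while C8 is a plain methylene. C1 and C5 share the ring's double bond, with C1 next to C8 and C5 next to C6. Drawn with labels, the reactant is `O=[S:4]1(=O)[CH2:8][CH:1]=[CH:5][C@H:6]1c1ccc(Br)cc1`.

B: How large is the ring, and what leaves it?

A: Five members, one sulfur and four carbons. The sulfur goes off with both of its oxygens as `O=S=O`. The four carbons stay joined in a chain, `[CH2:8]=[CH:1]/[CH:5]=[CH:6]/c1ccc(Br)cc1`, with C8 as the terminal methylene and the aryl group still on C6.

B: Which bonds does that touch?

A: C8-S4 and C6-S4 break. C8-C1 and C5-C6 each rise to a double bond, and C1-C5 drops to a single bond.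

B: What kind of step do we call that?

A: The step drawn here, read from left to right, is a cheletropic loss of sulfur dioxide from a 3-sulfolene to a diene.

B: A forecaster worked from these structures alone. What did it expect for the shape of the path?

A: The forecaster reasoned that the electrons of the two breaking bonds would flow into the new pi bonds through one transition state with no intermediate. It expected one stage.

B: Were the two bonds to sulfur expected to behave alike?

A: The forecaster expected C6-S4 to change ahead of C8-S4. It reasoned that the aryl group would spread out partial radical or cationic character developing at C6. A plain methylene at C8 would have no such help.

B: And the height of the climb, and the place of its top?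

A: The forecaster argued that breaking two carbon-sulfur sigma bonds would be costly. It expected the growing conjugation of the diene with the aryl ring to repay only part of that cost. The forecaster pictured the transition state near the middle of the path.

B: Now to the calculation. On what terms do we read it?

A: What follows is electronic energy at B3LYP-D3(BJ)/def2-SVP in the gas phase wherever nothing else is named, with each barrier counted from the minimum at the reactant end of the path. By bond order is meant the Wiberg bond order in the IAO basis, by charge the IAO charge.

B: What is there to look at on the path?

A: Watch the two bonds from S4 to carbon. At 24% of the stretch of the path in which the bonds change the electronic energy at B3LYP-D3(BJ)/def2-SVP in the gas phase is 10.3 kcal/mol above the minimum at the reactant end of the path, with C8-S4 at 1.93 Å (bond order 0.66), C6-S4 at 2.16 Å (0.50).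

B: Where does the top of the path come?

A: The transition state comes at 47% of the stretch of the path in which the bonds change. Regarding its place, the blind forecast that the transition state would be central holds: judged by how far the bond changes have come, the transition state is central.

B: And the same two bonds at that top?

A: At 47% of the stretch of the path in which the bonds change the electronic energy at B3LYP-D3(BJ)/def2-SVP in the gas phase is 15.7 kcal/mol above the minimum at the reactant end of the path, with C8-S4 at 2.21 Å (bond order 0.41), C6-S4 at 2.42 Å (0.28).

B: How high is the climb, then?

A: The climb comes out as a barrier of 15.7 kcal/mol in electronic energy above the minimum at the reactant end of the path at B3LYP-D3(BJ)/def2-SVP in the gas phase. Beside it stands a barrier of 29.4 kcal/mol in electronic energy above the minimum at the reactant end of the path at ωB97M-V/def2-TZVP//B3LYP-D3(BJ)/def2-SVP in the gas phase. The blind forecast of 33.0 kcal/mol for the barrier in electronic energy above the minimum at the reactant end of the path at B3LYP-D3(BJ)/def2-SVP in the gas phase lies 17.3 kcal/mol over the calculated value.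

B: Do the two bonds to sulfur change one after the other, or as a pair?

A: For each bond the calculation marks a midpoint: C6-S4 is half changed at 39% of the stretch of the path in which the bonds change, and C8-S4 is half changed at 50% of that stretch. On their sequence, the blind forecast that C6-S4 would change before C8-S4 along the path has the numbers leaning its way: they put C6-S4 ahead, though not by enough on every measure for a firm call. The forecast that the path would run in one stage holds: along the path the bonds change in one stage.

B: What is left to see at the far side of the stretch?

A: Once more, look at S4 and the two carbons it is leaving. At 97% of the stretch of the path in which the bonds change the electronic energy at B3LYP-D3(BJ)/def2-SVP in the gas phase is 4.8 kcal/mol above the minimum at the reactant end of the path, with C8-S4 at 2.88 Å (bond order 0.06), C6-S4 at 2.82 Å (0.05). The point at 97% of that stretch is not the path's end: its energy stands 7.1 kcal/mol above the minimum at the product end of the path. The step has a reaction energy in electronic energy between the minima at the two ends of the path at B3LYP-D3(BJ)/def2-SVP in the gas phase that comes to -2.3 kcal/mol. With the geometries unchanged, a better level, ωB97M-V/def2-TZVP, gives this step a reaction energy of +10.7 kcal/mol. In electronic energy the step is therefore uphill, not downhill.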